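Look at `C[C@@H:5]([CH:1]=O)[CH2:8][C:4]#N` and read off what sits where. C5 is the stereocentre: it carries a methyl group, the formyl carbon C1 and the methylene carbon C8. C8 in turn carries C4, the carbon of the cyano group. The products are `C[CH:5]=[CH2:8]` and `N#[C:4][CH:1]=O`. What has to happen? C5-C1 breaks, C8-C4 breaks, and C1-C4 forms as a new bond, while C5-C8 rises to a double bond. The four reacting atoms, C1, C5, C8 and C4, make up a ring of four atoms at the transition state.

What would you say with only the drawings in hand? A forecaster who saw no number reasoned that a four-centre reshuffling of single bonds should be costly in the gas phase. It reasoned that both the formyl carbon and the cyano carbon could take up electron density, so that a polarised transfer between them should not be available. The forecaster thought that the methyl group on C5 would help that carbon carry the developing unsaturation. It therefore expected C5-C1 to stretch before C1-C4 would be worth forming, with the new bond closing only once the fragments would have come away from the backbone. The forecaster inferred that the transition state would lie toward the product side, and that the path would run in two stages.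

Now walk the path with me, from the reactant end onward. Two conventions come before any number: what follows is electronic energy at B3LYP-D3(BJ)/def2-SVP in the gas phase wherever nothing else is named, with each barrier counted from the minimum at the reactant end of the path, and charges are IAO charges and bond orders are Wiberg bond orders in the IAO basis.

Where do the three bonds of the ring stand on the way up to the top? Keep your eye on the distance between the two carbons that are to be joined, and on the two bonds to the backbone: 25% into the stretch of the path in which the bonds change, the electronic energy at B3LYP-D3(BJ)/def2-SVP in the gas phase stands at 57.6 kcal/mol above the minimum at the reactant end of the path; C1-C4 is 2.00 Å long (bond order 0.22), C5-C1 is 1.60 Å long (0.89), C8-C4 is 1.84 Å long (0.79).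

How high is the top? The calculation gives a barrier of 84.1 kcal/mol in electronic energy above the minimum at the reactant end of the path at B3LYP-D3(BJ)/def2-SVP in the gas phase. With the second functional on the same geometry you get a barrier of 87.6 kcal/mol in electronic energy above the minimum at the reactant end of the path at ωB97M-V/def2-TZVP//B3LYP-D3(BJ)/def2-SVP in the gas phase. On the height, the blind forecast of 68.0 kcal/mol for the barrier in electronic energy above the minimum at the reactant end of the path at B3LYP-D3(BJ)/def2-SVP in the gas phase was 16.1 kcal/mol too low.

And where along the bond changes does that top lie? The blind forecast that the transition state would be late does not hold: judged by how far the bond changes have come, the transition state is central.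

Next, go past the top and look at the same three bonds again, asking what still ties the formyl and cyano carbons to the propene skeleton: 76% into the stretch of the path in which the bonds change, the electronic energy at B3LYP-D3(BJ)/def2-SVP in the gas phase stands at 64.0 kcal/mol above the minimum at the reactant end of the path; C1-C4 is 1.57 Å long (bond order 0.89), C5-C1 is 2.03 Å long (0.24), C8-C4 is 2.25 Å long (0.08).

Do the two backbone bonds go at the same pace? As for these two, along the path C5-C1 lags behind C8-C4.

What about the bond being made against the bond at the stereocentre? For that pair, the blind forecast that C5-C1 would change before C1-C4 along the path has the numbers leaning against it: they put C1-C4 ahead, though not by enough on every measure for a firm call.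

One question is left, the shape of the path as a whole: the forecast that the path would run in two stages does not hold: the path has a single stage.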